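`CC(c1cc(c2c(cnn(c2=O)-c2c(c(-c3[c:2]c(N(C[CH:9]=[CH2:1])C(=O)[C@H]4[C@@H](F)C4)c(=O)n(C)n3)ccn2)CO)c1)F)(C)C`

One bond has to be made, C1-C2, and none is drawn as broken in `CC(c1cc(c2c(cnn(c2=O)-c2c(c(-c3[c:2]c(N(C[CH:9]=[CH2:1])C(=O)[C@H]4[C@@H](F)C4)c(=O)n(C)n3)ccn2)CO)c1)F)(C)C>>c1c(C(C)(C)C)cc2c(c(n(-c3nccc(-c4[c:2]5[CH2:1][CH:9]CN(C([C@@H]6C[C@@H]6F)=O)c5c(n(n4)C)=O)c3CO)nc2)=O)c1F`. As drawn, the step is a closure of a six-membered ring by an aryl radical at an allyl group. As drawn, C1-C9 falls to a single bond between the two sides.

Which groups stand around these atoms? C2 is a ring carbon that carries the unpaired electron and no hydrogen. One neighbouring ring carbon bears a pyridine ring with a hydroxymethyl group, and the other bears an amide nitrogen. That nitrogen holds the allyl group, whose methylene carbon is joined to C9. C1 is the terminal methylene carbon of the alkene. The same nitrogen also carries the acyl group with the fluorinated cyclopropane. In the product, the unpaired electron stands on C9.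

How far apart are C1 and C2 at the saddle, and what has become of the double bond there? The transition state has C1-C2 measuring 2.39 Å at the transition state and a C1-C9 distance of 1.34 Å at the saddle point.

How do those distances compare with the two sides? The reactant shows a C1-C9 distance of 1.33 Å in the path's first minimum. The product has C1-C2 at 1.50 Å at the path's product end and a C1-C9 distance of 1.49 Å at the product end.

How high is the barrier to this closure? For the energies, the measure is gas-phase electronic energy, from the minimum on the reactant side. Behind both geometries and energies stands the neural network potential OrbMol v2. The closure of the ring comes with a barrier of 1.3 kcal/mol. The barrier comes from a single starting conformer.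

And what energy separates the product from the reactant? The step carries a reaction energy of -42.0 kcal/mol, between the two end minima. The potential was built to copy ωB97M-V/def2-TZVPD.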